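What happens in `C#C[C@@H](C)[CH2:8][C:7]#[N:6]>>C#C[C@@H](C)[CH2:8][N+:6]#[C-:7]`, how far is its barrier corrected, and what margin do I keep on a further step of this sort?

Start with the bonds: C8-N6 has to be made and C8-C7 has to be broken. In this step, as in every member of its class, a carbon-nitrogen bond forms and a carbon-carbon bond breaks; the members are steps that start from one molecule, all from two public data sets and recomputed here. The class takes in which changing bonds share an atom and leaves out all else in a structure; in size the members go up to 10 non-hydrogen atoms.

Now look at the reactant. It is an open-chain nitrile with no formal charges. Its cyano group consists of C7 and N6, joined by a triple bond. N6 is the end atom of the chain and has C7 as its one neighbour. C7 has two neighbours, N6 and C8. C8 is a methylene carbon: it carries two hydrogens, and its two carbon neighbours are C7 and a branched carbon. That branched carbon, a stereocentre as drawn, bears a hydrogen, a methyl group and an ethynyl group. The reacting atoms form a row of three, C8, C7 and N6, with C7 in the centre of the row and N6 two bonds away from C8.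

The product is an isocyanide. Its new bond, C8-N6, ties the methylene carbon to nitrogen, and N6 now stands in the centre of the row. N6 bears a formal positive charge. C7 is now the end atom and bears a formal negative charge.

One level throughout, B3LYP-D3(BJ)/def2-SVP, geometries and harmonic frequencies included; 298.15 K, an ideal gas at 1 atm; in this class one molecule passes through the saddle point; each barrier is taken from the minimum at the reactant end of the path. From electronic to Gibbs free energy a barrier adds three changes: zero-point energy, thermal enthalpy, and entropy times minus the temperature. For this step the calculation gives 63.8 kcal/mol in electronic energy and 61.8 kcal/mol in free energy: its correction is -2.0 kcal/mol. A lone molecule gives up neither its translation nor much of its rotation on the way up, so the entropy term stays small: -0.1 kcal/mol. Among 250 steps of this class the correction runs from -3.3 kcal/mol to -1.3 kcal/mol in four cases of five, with -2.0 kcal/mol as its median; the step told here lies inside that range. A margin of 1.3 kcal/mol around the electronic barrier less 2.0 kcal/mol took in at least four in five of these steps: keep it for a further step. Checked on this step itself: 61.8 kcal/mol from the rule, 61.8 kcal/mol from the calculation, a distance of 0.0 kcal/mol, inside the margin.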